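How far along its path does the saddle point of this ring closure lie, and does this step go with the others of its class?

Begin at the reactant end of the path, before any bond has started to change, and take the whole step as drawn: `CCc1cc[n:2][c:6]([N:7]=[N+:9]=[N-:1])c1>>CCc1cc[n:2]2[c:6](c1)[n:7][n:9][n:1]2`.

The step drawn here, read from left to right, is an azide-tetrazole ring closure.

One molecule goes in and one molecule comes out, so every change happens within a single structure. The reactant, `CCc1cc[n:2][c:6]([N:7]=[N+:9]=[N-:1])c1`, is a pyridine ring with two substituents. The ring nitrogen is N2, and the ring carbon bonded to it, C6, carries the azide group through N7. The azide is a chain of three nitrogens: N7 is joined to C6 and to N9, and N9 is joined to the terminal atom N1. As drawn, N9 carries a positive formal charge and N1 a negative one. N2 has its two ring neighbours and bears no substituent.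

Now look at what stands around the reacting atoms. The second substituent is an ethyl group on the ring carbon opposite N2. That carbon is separated from C6 by one ring carbon bearing hydrogen. The other ring neighbour of N2 also bears hydrogen. The ethyl group is the same on both sides of the arrow.

Read along the atoms, the chain runs from N2 through C6, N7 and N9 to N1, so a bond between its two ends closes a ring. That bond is N2-N1, and it is the one new bond of the step: N2-N1 forms. No bond breaks. C6-N7, drawn single in the reactant, gains double-bond character. N9 and N1 stay bonded to each other in the product.

The product, `CCc1cc[n:2]2[c:6](c1)[n:7][n:9][n:1]2`, has no formal charges as drawn. It carries a new five-membered ring, made of four nitrogens and one carbon, fused to the original six-membered ring. The two rings share C6 and N2, and N2 now has three neighbours, one of them N1.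

Counted from the minimum at the reactant end of the path, the energies are electronic, at B3LYP-D3(BJ)/def2-SVP in the gas phase; how far a bond has come is measured by the share made of its change in Wiberg bond order from end to end of the path. The step has a barrier of 20.3 kcal/mol and a reaction energy of +1.1 kcal/mol. At the saddle point N2-N1 measures 1.99 Å (bond order 0.44). The 382 steps of its class, computed alike, have a median of 36% for how far the forming bond has come at the saddle point, and eight of ten lie between 23% and 39%; here it is 36%: this step lies inside that span. These steps split at their median reaction energy, +0.9 kcal/mol: the half with the lower reaction energies has its saddle points at a median of 25%, the other half at 38%: in this class the bonds have come less far at the saddle points of the steps with the lower reaction energies; this step is of the half with the higher reaction energies. Its class beside two others computed alike, in the order of their median reaction energies; each gives that median and the median of how far the bonds have come at the saddle points: an allylboration of an aldehyde, 67 steps: -36.4 kcal/mol, 38%; a 1,3-dipolar cycloaddition of an azimine to an alkene, 45 steps: -26.9 kcal/mol, 39%; this step's class, 382 steps: +0.9 kcal/mol, 36%. Within 13 points of the median of this step's class: there lie eight of ten or more of its steps, and so much a next step of the class has to allow for; less far the lower that next step's reaction energy. This step's reaction energy is better taken from ωB97M-V/def2-TZVP, which on the same geometries gives -4.6 kcal/mol. In electronic energy the step is therefore downhill, not uphill. At ωB97M-V/def2-TZVP the median reaction energy for this step's class would be about -5 kcal/mol in place of +0.9 kcal/mol, so over half of the steps counted for it are downhill, not uphill.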